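How high is the barrier of the step `CC[C:4](/[CH:3]=[CH:1]\C)=[O:6].C1[CH:5]=[CH:8]1>>CC[C:4]1=[CH:3][C@@H:1](C)[C@H:5]2C[C@H:8]2[O:6]1`, and what does its transition state look like?

The forecaster thought that the small ring would be an unusually willing partner. The step drawn here, read from left to right, is a hetero-Diels-Alder reaction of a heterodiene with an alkene. Partner A is `C/[CH:1]=[CH:3]\[C:4](=[O:6])CC`, which bears C1, C3, C4 and O6, and partner B is `[CH:8]1=[CH:5]C1`, which bears C5 and C8.

In partner A, C1 carries a methyl group, C4 carries an ethyl group and the carbonyl oxygen O6, and C1 is joined to C4 through C3. In partner B, C5 and C8 are the two doubly bonded carbons of a three-membered ring whose third member is a methylene group. Two bonds form, C1-C5 and O6-C8. C1-C3 drops to a single bond, C4-O6 drops to a single bond, C5-C8 drops to a single bond and C3-C4 rises to a double bond. The product is therefore a six-membered ring holding O6, C4, C3, C1, C5 and C8, fused at C5 and C8 to the three-membered ring, which survives.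

The forecaster reasoned that the two ring carbons would rehybridize and give back part of the energy stored in the small ring. It expected that release to be the main reason for the height of the barrier, and it guessed a value above the separated molecules. The same release should make the whole step strongly exothermic. The forecaster concluded that this would push the transition state toward the reactant side, so it expected an early transition state. The forecaster argued that carbon-carbon bond formation at the terminal carbon C1 would be the dominant interaction, so C1-C5 should be the shorter of the two forming bonds. The forecaster thought that the oxygen lone pairs and the polarity of the carbonyl would favour a late approach at O6, and it expected O6-C8 to be the longer bond. It guessed one length for each.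

Now the calculation. The saddle point carries a single imaginary frequency of 453i cm-1, and the path runs in one stage. The optimised structure is exo, and the reacting atoms form a ring of six atoms.

The carbon-carbon bond in the making appears as a C1-C5 distance of 2.21 Å at the transition state. The forecast of 2.15 Å for C1-C5 turned out 0.06 Å too short, which counts as a hit. Its carbon-oxygen counterpart appears as an O6-C8 distance of 2.20 Å. The forecast of 2.55 Å for O6-C8 turned out 0.35 Å too long. C1-C5 makes up 71% of the stretching of the two forming bonds in the imaginary mode, and O6-C8 makes up 29% of the stretching of the two forming bonds in the imaginary mode. The two bonds then settle at a C1-C5 distance of 1.52 Å at the product end of the path and an O6-C8 distance of 1.40 Å.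

How far have the bonds come? The bond orders are of Wiberg's kind, in the IAO basis and the charges are IAO charges, at B3LYP-D3(BJ)/def2-SVP. The forming bonds stand at a C1-C5 bond order of 0.33 at the transition state and an O6-C8 bond order of 0.24. Partner A shows a C3-C4 bond order of 1.28, a C1-C3 bond order of 1.47 and a C4-O6 bond order of 1.54. Partner B shows a C5-C8 bond order of 1.55. C1-C5 has made 33% of its change in bond order, and O6-C8 has made 24% of its change in bond order. The two forming bonds have made 29% of their change in bond order on average. The blind forecast that the transition state would be early holds: this is an early transition state.

The frontier orbitals come next. Partner A has the HOMO of partner A at -6.7 eV at B3LYP-D3(BJ)/def2-SVP and the LUMO of partner A at -1.5 eV at B3LYP-D3(BJ)/def2-SVP. Partner B has the HOMO of partner B at -6.9 eV at B3LYP-D3(BJ)/def2-SVP and the LUMO of partner B at 0.1 eV at B3LYP-D3(BJ)/def2-SVP. The gap from the HOMO of partner A to the LUMO of partner B at B3LYP-D3(BJ)/def2-SVP, 6.7 eV, is larger than the gap from the HOMO of partner B to the LUMO of partner A at B3LYP-D3(BJ)/def2-SVP, 5.4 eV. On charge, partner A has taken up 0.09 e of charge at the transition state, and partner B has given up 0.09 e of charge at the transition state. Of the atoms, C8 carries -0.14 e on C8 at the reactant end of the path and then -0.04 e on C8 at the transition state.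

Energy comes at the end. For the energies, unless something else is named, an energy here is an electronic energy at ωB97M-V/def2-TZVP on geometries from B3LYP-D3(BJ)/def2-SVP in the gas phase and a barrier is counted from the separated molecules. The step as a whole comes to a -53.8 kcal/mol reaction energy at ωB97M-V/def2-TZVP//B3LYP-D3(BJ)/def2-SVP in the gas phase, in electronic energy, between the separate, relaxed molecules of the two sides. The barrier, counted from the separated molecules, rises by 2.1 kcal/mol on the way from the gas phase into the SMD (solvation model based on density) continuum model of acetonitrile, at B3LYP-D3(BJ)/def2-SVP, in electronic energy. The barrier, counted from the separated molecules, rises by 1.9 kcal/mol on the way from the gas phase into the SMD (solvation model based on density) continuum model of toluene, at B3LYP-D3(BJ)/def2-SVP, in electronic energy. The remaining question is the method. One set of structures, the saddle point and the minima on both sides as optimised at B3LYP-D3(BJ)/def2-SVP, gives a barrier in electronic energy above the separated molecules in the gas phase of 15.9 kcal/mol at B3LYP-D3(BJ)/def2-SVP, 18.3 kcal/mol at B3LYP-D3(BJ)/def2-TZVP, 19.4 kcal/mol at M06-2X/6-31G(d), 20.6 kcal/mol at ωB97X-D/def2-SVP and 21.9 kcal/mol at ωB97M-V/def2-TZVP. The blind forecast of 20.0 kcal/mol for the barrier in electronic energy above the separated molecules at ωB97M-V/def2-TZVP//B3LYP-D3(BJ)/def2-SVP in the gas phase turned out 1.9 kcal/mol too low, which counts as a hit.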